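`CN(C)C(=O)[C:1]1=[CH:2][CH2:3][CH2:5][CH:11]=[CH:4]1.[CH2:10]=[CH2:13]`

The dimethylamide group sits on C1, attached through its carbonyl carbon, in the reaction as drawn: `CN(C)C(=O)[C:1]1=[CH:2][CH2:3][CH2:5][CH:11]=[CH:4]1.[CH2:10]=[CH2:13]>>CN(C)C(=O)[c:1]1[cH:2][cH:3][cH:5][cH:11][cH:4]1.[CH3:10][CH3:13]`. C1 belongs to the six-membered ring of `CN(C)C(=O)[C:1]1=[CH:2][CH2:3][CH2:5][CH:11]=[CH:4]1`, which has two ring double bonds, one between C1 and C2 and one between C11 and C4. The single bond C4-C1 links these two double bonds. C3 and C5 are neighbours in the ring, and each bears two hydrogens and no other substituent. C3 is bonded to C2, and C5 is bonded to C11, so each of the two carbons stands next to a ring double bond. C2 lies between C1 and C3, which places the dimethylamide group two ring bonds from C3 and three ring bonds from C5. The partner, `[CH2:10]=[CH2:13]`, has only hydrogens on C10 and C13, two methylene ends joined by a double bond.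

As drawn, from left to right, this step is a transfer of two hydrogens from a dihydroarene to an alkene, drawn as one step.

H3 goes from C3 to C10: H3-C3 breaks and H3-C10 forms. H5 goes from C5 to C13: C5-H5 breaks and H5-C13 forms. That makes two bonds that form and two that break, all four of them bonds to hydrogen. C10-C13 drops to a single bond, which gives ethane, `CC`, with a methyl group at each end. In the ring, C3-C5, C3-C2, C5-C11 and C4-C1 gain double-bond character, and C1-C2 and C11-C4, drawn as double bonds on the left, become bonds of the new benzene ring in `CN(C)C(=O)[c:1]1[cH:2][cH:3][cH:5][cH:11][cH:4]1`. C3 and C5 now bear one hydrogen each, and C1 keeps the dimethylamide group.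

Counted from the separated molecules: electronic energies, gas phase, geometries from B3LYP-D3(BJ)/def2-SVP throughout. At B3LYP-D3(BJ)/def2-SVP this step's barrier is 22.7 kcal/mol, at ωB97M-V/def2-TZVP 33.9 kcal/mol: a move by +11.2 kcal/mol. That move has a median of +11.4 kcal/mol in its class (33 steps computed alike) and runs from +10.8 kcal/mol to +11.9 kcal/mol in eight of ten: this step lies inside that span. For a next step of this class computed alike: add the class's median to the barrier at B3LYP-D3(BJ)/def2-SVP and allow for 0.6 kcal/mol: in eight of ten or more of these steps the sum lay that near the barrier at ωB97M-V/def2-TZVP. For this step too the sum came within the allowance: 34.1 kcal/mol, 0.2 kcal/mol from its barrier at ωB97M-V/def2-TZVP; with nothing added the two barriers lie 11.2 kcal/mol apart; this step is one of the 33 steps counted.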